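In `COC(OC)c1ccc([C:10]2=[CH:7][C:5](=[O:2])[C:6](=[O:4])[O:8]2)cc1>>COC(OC)c1ccc([C:10]([CH:7]=[C:5]=[O:2])=[O:8])cc1.[C-:6]#[O+:4]`, the reacting ring carries an aryl group on C10, next to the ring oxygen O8, and that benzene ring bears a dimethoxymethyl group at its para position. As drawn, from left to right, this step is a loss of carbon monoxide from a furan-2,3-dione to an alpha-oxoketene.

The reactant `COC(OC)c1ccc([C:10]2=[CH:7][C:5](=[O:2])[C:6](=[O:4])[O:8]2)cc1` has a five-membered ring of four carbons and one oxygen, joined through one carbon to the benzene ring. C10 is double-bonded to C7, which carries the one hydrogen of this ring. C7 is singly bonded to C5, a ketone carbon with O2 as its oxygen. C5 is singly bonded to C6, which carries O4 as a carbonyl oxygen and is singly bonded to O8, and O8 is singly bonded to C10. C6 is the carbonyl carbon of a cyclic ester, and C5 and C6 are adjacent carbonyl carbons.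

Two bonds break: O8-C6 and C6-C5. C6 and O4 leave as carbon monoxide, `[C-:6]#[O+:4]`, in which C6-O4 is a triple bond, with a formal negative charge on C6 and a formal positive charge on O4. The other product, `COC(OC)c1ccc([C:10](=[O:8])[CH:7]=[C:5]=[O:2])cc1`, is an open chain. No new pair of atoms becomes bonded in it; the new double bonds lie between atoms that are already neighbours. O8 is a ketone oxygen on the product side: O8-C10 rises to a double bond. C7-C10 drops to a single bond. C5-C7 rises to a double bond, and C5 stands between C7 and O2 with a double bond to each, as the central carbon of the ketene unit.

The energies are electronic, in the gas phase; a reaction energy is the difference between the separate, relaxed molecules of the two sides; both levels are run on one set of geometries, from B3LYP-D3(BJ)/def2-SVP. At B3LYP/def2-SVP this step's reaction energy is 19.8 kcal/mol; at B3LYP-D3(BJ)/def2-SVP it is 22.8 kcal/mol; that is a shift of +3.0 kcal/mol. Within the class, over 350 counted steps, the same change of level shifts the reaction energy by +3.0 kcal/mol in the median, by +2.6 kcal/mol to +3.2 kcal/mol in eight of ten; this step, one of those counted, lies inside that span. As to a further step of the class, the reaction energy at B3LYP-D3(BJ)/def2-SVP is estimated as the one at B3LYP/def2-SVP plus 3.0 kcal/mol, usually to within 0.4 kcal/mol, that span's farthest reach from its median; the margin is on the shift between the two levels alone, not on how accurate either level is. Worked on this step, 19.8 kcal/mol plus 3.0 kcal/mol makes 22.8 kcal/mol: the value at B3LYP-D3(BJ)/def2-SVP, to the tenth.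

How often such an estimate holds was counted on some computed cases of the class; for further cases it may hold less often.

With the geometries unchanged, a better level, ωB97M-V/def2-TZVP, gives this step a reaction energy of +14.7 kcal/mol.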